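`Cl[C:7]#[N+:1][O-:8].O=C/[CH:9]=[CH:2]/c1ccco1`

Student: If I quote a barrier for this cycloaddition, how much does the number depend on the level I name with it?

Let us begin with the bonds. C7-C9 forms, and O8-C2 forms as well. These two new bonds join `Cl[C:7]#[N+:1][O-:8]` to the alkene carbons of `O=C/[CH:9]=[CH:2]/c1ccco1`. Within the first molecule, C7-N1 goes from a triple bond as drawn to a double bond. Between the alkene carbons, C9-C2 drops to a single bond. The result is `O=C[C@@H:9]1[C:7](Cl)=[N:1][O:8][C@H:2]1c1ccco1`, in which C7, N1, O8, C2 and C9 make up a ring of five atoms as drawn. C7 keeps its chlorine, C9 carries the aldehyde group, and C2 carries the furyl group. At the saddle point the reacting atoms form a ring of five atoms, and the aldehyde's carbonyl group is s-trans to the reacting double bond beside it.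

Now for your question. The saddle point and the minima on both sides were optimised once, and every other level is a single point on those structures. Before any energy, the convention: the level is B3LYP-D3(BJ)/def2-SVP in the gas phase and the energies are given in electronic energy, unless something else is named; a barrier is counted from the separated molecules.

How does the barrier respond when the level is exchanged? Which way does each change go, and by how much? We take the levels by name, starting with the relatives of the geometry's own level.

With the dispersion term left out of the name, in electronic energy in the gas phase, the change from B3LYP-D3(BJ)/def2-SVP to B3LYP/def2-SVP//B3LYP-D3(BJ)/def2-SVP raises the barrier, counted from the separated molecules, by 7.2 kcal/mol. With another basis set as well, in electronic energy in the gas phase, the change from B3LYP-D3(BJ)/def2-SVP to B3LYP/6-31G(d)//B3LYP-D3(BJ)/def2-SVP raises the barrier, counted from the separated molecules, by 5.2 kcal/mol. Next in line, in electronic energy in the gas phase, the change from B3LYP-D3(BJ)/def2-SVP to PBE0-D3(BJ)/def2-SVP//B3LYP-D3(BJ)/def2-SVP moves the barrier, counted from the separated molecules, by 0.6 kcal/mol, which counts as about the same. Then, in electronic energy in the gas phase, the change from B3LYP-D3(BJ)/def2-SVP to ωB97X-D/def2-SVP//B3LYP-D3(BJ)/def2-SVP raises the barrier, counted from the separated molecules, by 4.5 kcal/mol. Finally, in electronic energy in the gas phase, the change from B3LYP-D3(BJ)/def2-SVP to M06-2X/6-311+G(d,p)//B3LYP-D3(BJ)/def2-SVP raises the barrier, counted from the separated molecules, by 4.6 kcal/mol.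

Those are the shifts; now the barriers themselves, in the same order. The geometry's own level yields a barrier of 3.2 kcal/mol in electronic energy above the separated molecules at B3LYP-D3(BJ)/def2-SVP in the gas phase. The single point that comes next has a barrier of 10.4 kcal/mol in electronic energy above the separated molecules at B3LYP/def2-SVP//B3LYP-D3(BJ)/def2-SVP in the gas phase. After it stands a barrier of 8.5 kcal/mol in electronic energy above the separated molecules at B3LYP/6-31G(d)//B3LYP-D3(BJ)/def2-SVP in the gas phase. The calculation then finds a barrier of 3.8 kcal/mol in electronic energy above the separated molecules at PBE0-D3(BJ)/def2-SVP//B3LYP-D3(BJ)/def2-SVP in the gas phase. The following single point returns a barrier of 7.7 kcal/mol in electronic energy above the separated molecules at ωB97X-D/def2-SVP//B3LYP-D3(BJ)/def2-SVP in the gas phase. The final entry is a barrier of 7.8 kcal/mol in electronic energy above the separated molecules at M06-2X/6-311+G(d,p)//B3LYP-D3(BJ)/def2-SVP in the gas phase.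

What about the energy of the whole step, from the two separate molecules to the ring product? Here the series opens with a reaction energy of -41.6 kcal/mol in electronic energy between the separate, relaxed molecules of the two sides at B3LYP-D3(BJ)/def2-SVP in the gas phase. Then comes a reaction energy of -34.9 kcal/mol in electronic energy between the separate, relaxed molecules of the two sides at B3LYP/def2-SVP//B3LYP-D3(BJ)/def2-SVP in the gas phase. Third is a reaction energy of -39.5 kcal/mol in electronic energy between the separate, relaxed molecules of the two sides at B3LYP/6-31G(d)//B3LYP-D3(BJ)/def2-SVP in the gas phase. Computed next is a reaction energy of -48.3 kcal/mol in electronic energy between the separate, relaxed molecules of the two sides at PBE0-D3(BJ)/def2-SVP//B3LYP-D3(BJ)/def2-SVP in the gas phase. The fifth value is a reaction energy of -49.6 kcal/mol in electronic energy between the separate, relaxed molecules of the two sides at ωB97X-D/def2-SVP//B3LYP-D3(BJ)/def2-SVP in the gas phase. The series closes with a reaction energy of -50.5 kcal/mol in electronic energy between the separate, relaxed molecules of the two sides at M06-2X/6-311+G(d,p)//B3LYP-D3(BJ)/def2-SVP in the gas phase.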